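I write the reaction down before anything else: `C/[N+:6]([CH2-:8])=[CH:3]/C.CC(=O)O[CH:1]=[CH2:5]>>CC(=O)O[C@H:1]1[C@H:3](C)[N:6](C)[CH2:8][CH2:5]1`. The forecaster thought that the chain of C8, N6 and C3 should be the reactive part of this drawing. As drawn, from left to right, this step is a 1,3-dipolar cycloaddition of an azomethine ylide to an alkene. Partner A is `[CH2-:8]/[N+:6](C)=[CH:3]\C`, which bears C3, N6 and C8, and partner B is `[CH2:5]=[CH:1]OC(C)=O`, which bears C1 and C5.

What can I read off the drawing? I take the atoms one at a time. C3 carries a methyl group. N6 carries a methyl group as well. C8 is a bare methylene end. On partner B, C1 carries the oxygen of the ester group, and C5 is a bare methylene end. Two bonds must form: C3-C1 and C8-C5. The product ring has five atoms: C1, C3, N6, C8 and C5. Those two new bonds are what I track.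

Now the forecast, one step at a time. The forecaster reasoned that partner A should be reactive and that the ring closure should be strongly exothermic. It thought that partner B would be only weakly activated. The forecaster concluded that the barrier should land between those two pulls. It expected an early transition state, with both forming bonds still long.

Then the two bonds. The forecaster argued that C8 should be the most carbanionic end of partner A. It reasoned that polarity should pair C8 with C5, so that C8-C5 should be the more advanced bond, but this mistook C5 for the electrophilic end of the alkene, when the ester oxygen makes it the nucleophilic end. On the same mistaken premise, the forecaster judged that C3 and C1 would be less well matched. It expected C3-C1 to be noticeably longer at the saddle point.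

Now the calculation. It finds a single imaginary frequency of 319i cm-1 at the saddle point, and the path runs in one stage. The reacting atoms there form a ring of five atoms, and the arrangement is endo.

Energies come next, and they need a convention: unless something else is named, an energy here is an electronic energy at ωB97M-V/def2-TZVP on geometries from B3LYP-D3(BJ)/def2-SVP in the gas phase, and a barrier is counted from the complex of the two partners. How high is the climb from the complex? In the calculation, keeping the structures of the saddle point and of the minima on both sides as B3LYP-D3(BJ)/def2-SVP gave them, the barrier in electronic energy above the complex of the two partners in the gas phase is 3.5 kcal/mol at B3LYP-D3(BJ)/def2-SVP, 2.5 kcal/mol at B3LYP-D3(BJ)/6-31G(d), 2.7 kcal/mol at M06-2X/6-31G(d), 5.3 kcal/mol at ωB97X-D/6-311+G(d,p) and 4.8 kcal/mol at ωB97M-V/def2-TZVP. The blind forecast of 16.0 kcal/mol for the barrier in electronic energy above the complex of the two partners at ωB97M-V/def2-TZVP//B3LYP-D3(BJ)/def2-SVP in the gas phase lies 11.2 kcal/mol over the calculated value.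

I commit to that and go on to the whole step. Across it the calculation has a reaction energy of -64.7 kcal/mol in electronic energy between the minima at the two ends of the path at ωB97M-V/def2-TZVP//B3LYP-D3(BJ)/def2-SVP in the gas phase.

Next, what each partner brings. Partner A comes with the HOMO of partner A at -4.1 eV at B3LYP-D3(BJ)/def2-SVP and the LUMO of partner A at 0.2 eV at B3LYP-D3(BJ)/def2-SVP. Partner B comes with the HOMO of partner B at -7.0 eV at B3LYP-D3(BJ)/def2-SVP and the LUMO of partner B at -0.5 eV at B3LYP-D3(BJ)/def2-SVP. The gap from the HOMO of partner B to the LUMO of partner A at B3LYP-D3(BJ)/def2-SVP, 7.2 eV, is larger than the gap from the HOMO of partner A to the LUMO of partner B at B3LYP-D3(BJ)/def2-SVP, 3.6 eV.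

And what does reaching the saddle point cost each of them? The electronic distortion energy of partner B at B3LYP-D3(BJ)/def2-SVP in the gas phase, 5.3 kcal/mol, is smaller than that of partner A, 7.6 kcal/mol. The calculation also has an electronic interaction energy of -17.2 kcal/mol between the two distorted partners at the transition state at B3LYP-D3(BJ)/def2-SVP in the gas phase.

Now the geometry I set out to track. The optimised structure has C3-C1 measuring 2.39 Å at the transition state. The forecast of 2.45 Å for C3-C1 is 0.06 Å longer than the calculated value and counts as a hit.

On to the other new bond. There the saddle point has C8-C5 measuring 2.50 Å. The forecast of 2.15 Å for C8-C5 is 0.35 Å shorter than the calculated value. C8-C5 at the transition state, 2.50 Å, is longer than C3-C1, 2.39 Å. The forecast that C3-C1 would be the longer bond does not hold. For comparison, the path ends with C3-C1 measuring 1.55 Å at the product end of the path and C8-C5 measuring 1.56 Å.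

One more convention, for what comes now: by bond order is meant the Wiberg bond order in the IAO basis, by charge the IAO charge, at B3LYP-D3(BJ)/def2-SVP. The new bonds carry a bond order of 0.26 for C3-C1 at the transition state and a bond order of 0.27 for C8-C5. The bonds of the starting structures carry a bond order of 1.31 for C3-N6, a bond order of 1.32 for C8-N6 and a bond order of 1.63 for C1-C5.

Where does that leave the saddle point on the path? On average the two forming bonds stand at 24% of their change in bond order. At the transition state, C8-C5 and C3-C1 are about equally far along. The blind forecast that the transition state would be early holds: the saddle point is early.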